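A student asks: how do these two molecules join up, which bonds are involved, and how high is the climb on the way?

Let us begin with the drawing: `C1CC([C:8]([CH:2]=[C:3]=[O:9])=[O:5])C1.C[C:4](C(F)(F)F)=[O:10]>>C[C@:4]1(C(F)(F)F)[O:5][C:8](C2CCC2)=[CH:2][C:3](=[O:9])[O:10]1`. In `[O:9]=[C:3]=[CH:2][C:8](=[O:5])C1CCC1` a cyclobutyl ring sits on C8, and C8 also carries the carbonyl oxygen O5. Next to C8 stands C2, which bears one hydrogen, and C2 is joined to C3, the central ketene carbon with O9 on it. In `C[C:4](=[O:10])C(F)(F)F` the carbonyl carbon C4 carries a methyl group and a trifluoromethyl group, and its oxygen is O10. Two bonds form: O5-C4 forms and C3-O10 forms. C8-C2 rises to a double bond, O5-C8 drops to a single bond, C2-C3 drops to a single bond, and C4-O10 drops to a single bond. The drawn product holds a six-membered ring.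

The step drawn here, read from left to right, is a [4+2] cycloaddition of an alpha-oxoketene with a carbonyl compound to a 1,3-dioxin-4-one.

What can be reasoned from these structures alone? The forecaster reasoned that C3 should be strongly electrophilic and that O10 should attack it with a lone pair, so C3-O10 should change before O5-C4. It reasoned that O5 should be a weak nucleophile, so O5-C4 should lag behind. The forecaster expected the ring to close in a distinct later phase, which would give a path in two stages. The forecaster expected the transition state to sit at the centre of the path. The forecaster thought that the reactive ketene should lower the barrier and that the poor donor power of the ketone should raise it.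

Now we walk along the path from the reactant end. Barriers are counted from the complex of the two partners; unless something else is named they are given in electronic energy, in the gas phase, at B3LYP-D3(BJ)/def2-SVP. Bond orders are Wiberg bond orders in the IAO basis.

The atoms to watch are O5 and C4 on one side, C3 and O10 on the other. 1% into the stretch of the path in which the bonds change, the electronic energy at B3LYP-D3(BJ)/def2-SVP in the gas phase stands at 2.5 kcal/mol above the complex of the two partners; O5-C4 is 2.36 Å long (bond order 0.07), C3-O10 is 2.54 Å long (0.04).

Where does the transition state lie? The transition state lies at 47% of the stretch of the path in which the bonds change. The blind forecast that the transition state would be central does not hold: judged by how far the bond changes have come, the transition state is early.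

How high is that saddle? The calculation gives a barrier of 5.1 kcal/mol in electronic energy above the complex of the two partners at B3LYP-D3(BJ)/def2-SVP in the gas phase. Beside it stands a barrier of 8.5 kcal/mol in electronic energy above the complex of the two partners at ωB97M-V/def2-TZVP//B3LYP-D3(BJ)/def2-SVP in the gas phase. The blind forecast of 14.0 kcal/mol for the barrier in electronic energy above the complex of the two partners at B3LYP-D3(BJ)/def2-SVP in the gas phase came out 8.9 kcal/mol too high.

Look once more at the atoms O5, C4, C3 and O10. 50% into the stretch of the path in which the bonds change, the electronic energy at B3LYP-D3(BJ)/def2-SVP in the gas phase stands at 5.1 kcal/mol above the complex of the two partners; O5-C4 is 2.01 Å long (bond order 0.27), C3-O10 is 2.03 Å long (0.24). At 50% of that stretch the path is not yet at its end: the energy there lies 28.9 kcal/mol above the minimum at the product end of the path. The step has a reaction energy of -23.8 kcal/mol in electronic energy between the minima at the two ends of the path at B3LYP-D3(BJ)/def2-SVP in the gas phase.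

Do O5-C4 and C3-O10 change one after the other? The blind forecast that C3-O10 would change before O5-C4 along the path does not hold: along the path O5-C4 and C3-O10 change together. O5-C4 is half changed at 66% of the stretch of the path in which the bonds change, and C3-O10 is half changed at 68% of that stretch. O5-C4 and C3-O10 are about equally far along at the transition state.

As for the shape of the path, the blind forecast that the path would run in two stages does not hold: the path runs in one stage.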